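At the reactant end of the path, every bond is still as it stands on the left of this reaction: `OC[C:1](/[CH:7]=[CH:2]\[CH:4]=[CH2:6])=[O:5]>>OC[C:1]1=[CH:7][CH:2]=[CH:4][CH2:6][O:5]1`. As drawn, from left to right, this step is a 6 pi electrocyclic ring closure.

Start with the open chain, `[CH2:6]=[CH:4]/[CH:2]=[CH:7]\[C:1](=[O:5])CO`. It is a ketone whose carbonyl carbon is C1 and whose carbonyl oxygen is O5. C1 has two carbon neighbours. One is a hydroxymethyl carbon, which carries the alcohol group and stands outside the row of reacting atoms. The other is C7, which opens a run of four carbons: C7, C2, C4 and C6. Double bonds join C7 to C2 and C4 to C6, and a single bond joins C2 to C4. The double bond between C7 and C2 is drawn cis, with C1 and C4 on the same side of it. C7, C2 and C4 each bear one hydrogen and no other group. C6 is a methylene end with two hydrogens. O5 bears nothing but its double bond to C1. Read from O5 to C6, the six atoms make a row of three double bonds alternating with two single bonds, with an oxygen at one end and a methylene carbon at the other.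

Now the changes as drawn. C6-O5 forms and joins the two ends of that row. It is the one new bond, and no bond breaks. C1-O5 drops to a single bond. C7-C1 rises to a double bond. C2-C7 drops to a single bond. C4-C2 rises to a double bond. C6-C4 drops to a single bond.

The product, `OC[C:1]1=[CH:7][CH:2]=[CH:4][CH2:6][O:5]1`, is a six-membered ring of five carbons and one oxygen. O5 now stands in the ring between C1 and C6. C6 still has its two hydrogens and carries no double bond. C1 keeps the hydroxymethyl group and now bears O5, that group and a double bond to C7. The hydroxymethyl group changes none of its own bonds as drawn.

Counted from the minimum at the reactant end of the path, the energies are electronic, at B3LYP-D3(BJ)/def2-SVP in the gas phase; how far a bond has come is measured by the share made of its change in Wiberg bond order from end to end of the path. This step's barrier is 18.7 kcal/mol and its reaction energy -0.9 kcal/mol. The saddle point has C6-O5 at 1.94 Å (bond order 0.41). 41%: so far the forming bond has come at the saddle point; over 174 steps of the class, computed alike, the median is 40%, and the middle eight tenths run from 37% to 41%: this step lies at the upper edge of that span, within a point of its end. Cut in two at their median reaction energy, -22.7 kcal/mol, these steps part so: the more downhill half has its saddle points at a median of 41%, the other half at 39%: 2 points apart, the more downhill half the further along, but step by step the tie is weak (a correlation of -0.45 between reaction energy and progress; short of -0.50): in this class the two halves do not part clearly; this step is of the less downhill half. Taken class by class, 87 classes computed alike: the classes' saddle points lie at a median of 27% in the third with the most downhill median reaction energies (-107.9 kcal/mol to -31.5 kcal/mol), 39% in the middle third, 51% in the third at the uphill end (-9.5 kcal/mol to +39.7 kcal/mol); this step's class, at -22.7 kcal/mol, belongs to the middle third; for related steps textbooks know this direction, the more downhill the earlier the saddle point, as the Hammond postulate; inside this step's own class, as said, the halves do not show it. Eight of ten or more of the steps of this step's class keep within 3 points of its median; allow for as much on a next step of the class.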